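What does "the barrier" mean for the step `CO[C:9](=[CH2:2])[CH-:6][N+:4]#[C:5]c1ccc(Cl)cc1>>CO[C:9]1=[CH:6][N:4]=[C:5](c2ccc(Cl)cc2)[CH2:2]1`, and which numbers can be quoted for it?

The one bond to be made is C5-C2, and no bond has to be broken as drawn. C5 is the carbon that carries the chlorophenyl ring, and C2 is the methylene end of the vinyl unit, whose inner carbon C9 bears the methoxy group. In the same step C9-C2 drops to a single bond and C6-C9 rises to a double bond. C5-N4 is drawn as a triple bond on the left and as a double bond on the right. The left side carries formal charges, negative on C6 and positive on N4, and the right side carries none. The product holds a five-membered ring with one nitrogen in it. As drawn, from left to right, this step is a 1,5-electrocyclisation of a C-vinyl nitrile ylide.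

Three questions stay open. How high is the saddle point between these two structures? From which minimum is that height counted? What happens to the number when the level of theory is changed on the same geometries?

Unless something else is named, an energy here is an electronic energy at ωB97M-V/def2-TZVP on geometries from B3LYP-D3(BJ)/def2-SVP in the gas phase and a barrier is counted from the reactant at its lowest located minimum. On that convention, the closure has an 11.1 kcal/mol barrier in electronic energy above the reactant at its lowest located minimum at ωB97M-V/def2-TZVP//B3LYP-D3(BJ)/def2-SVP in the gas phase.

Now the starting point. The reactant is one molecule, so the count involves no separated partners. The minimum at the reactant end of the path is a starting point of its own. The closure has an 11.2 kcal/mol barrier in electronic energy above the minimum at the reactant end of the path at ωB97M-V/def2-TZVP//B3LYP-D3(BJ)/def2-SVP in the gas phase.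

Next comes the level of theory, with the geometries held fixed. Level after level on the same structures (the saddle point and the minima on both sides, from B3LYP-D3(BJ)/def2-SVP), the barrier in electronic energy above the reactant at its lowest located minimum in the gas phase reads 13.4 kcal/mol at B3LYP-D3(BJ)/def2-SVP, 13.4 kcal/mol at M06-2X/6-311+G(d,p), 12.8 kcal/mol at PBE0-D3(BJ)/def2-SVP, 12.8 kcal/mol at ωB97X-D/def2-TZVP and 11.1 kcal/mol at ωB97M-V/def2-TZVP. Three of these levels can each be set beside the level of the geometries. To begin with, set against B3LYP-D3(BJ)/def2-SVP, M06-2X/6-311+G(d,p)//B3LYP-D3(BJ)/def2-SVP moves the barrier, counted from the reactant at its lowest located minimum, by 0.0 kcal/mol: the two values count as about the same; both barriers are in electronic energy in the gas phase. Then, set against B3LYP-D3(BJ)/def2-SVP, PBE0-D3(BJ)/def2-SVP//B3LYP-D3(BJ)/def2-SVP moves the barrier, counted from the reactant at its lowest located minimum, by 0.6 kcal/mol: the two values count as about the same; both barriers are in electronic energy in the gas phase. Finally, set against B3LYP-D3(BJ)/def2-SVP, ωB97X-D/def2-TZVP//B3LYP-D3(BJ)/def2-SVP moves the barrier, counted from the reactant at its lowest located minimum, by 0.6 kcal/mol: the two values count as about the same; both barriers are in electronic energy in the gas phase.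

Where does the step lead? The closure has a reaction energy of -45.2 kcal/mol in electronic energy between the minima at the two ends of the path at ωB97M-V/def2-TZVP//B3LYP-D3(BJ)/def2-SVP in the gas phase. The step shows a reaction energy of -39.4 kcal/mol in electronic energy between the minima at the two ends of the path at B3LYP-D3(BJ)/def2-SVP in the gas phase.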